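`CO[C:6]([O:4][CH2:1][C:7](c1cccc(C(F)(F)F)c1)=[CH2:2])=[S:5]>>CO[C:6](=[O:4])[S:5][CH2:2][C:7](c1cccc(C(F)(F)F)c1)=[CH2:1]`

`COc1cccc([C:7](=[CH2:2])[CH2:1][O:4][C:6](OC)=[S:5])c1>>COc1cccc([C:7]([CH2:2][S:5][C:6](OC)=[O:4])=[CH2:1])c1`

The pair shown is made of two reactions of a single class: from left to right as drawn, a [3,3] rearrangement of an O-allylic thiono compound to the S-allylic thiolo compound, drawn as one step each time.

The single change between the two structures is one substituent on the aryl ring: the 3-(trifluoromethyl)phenyl member carries a trifluoromethyl group there, and the 3-methoxyphenyl member carries a methoxy group. On the left-hand side of each reaction stands the thiono compound. C6 bears a methoxy group, a double bond to S5 and a single bond to O4. O4 is joined to the methylene carbon C1, C1 is joined to C7, and C7 has a double bond to the terminal methylene carbon C2. On the right-hand side stands the thiolo compound. In both members, the right-hand side has a new bond, S5-C2, and O4-C1 is gone. C6-O4 rises to a double bond, and S5-C6 drops to a single bond. C1-C7 rises to a double bond, and C7-C2 drops to a single bond. C2 is now the methylene carbon on sulfur, and C1 is the terminal methylene carbon. The aryl ring is bonded to C7 on both sides, and C7 is an atom whose bonds change. The varied substituent sits further off on that ring, with one ring carbon between its own carbon and the ring carbon bonded to C7.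

A reaction energy is, for both members, the difference between the reactant and the product, each at its lowest located minimum, left-hand side subtracted from right-hand side; what is compared throughout is the electronic reaction energy at B3LYP-D3(BJ)/def2-SVP; in the solvent model no structure is relaxed again: reactants and products stand as optimised in the gas phase; lower means more negative or less positive, and a lower member is named only where the two differ by more than 1.0 kcal/mol.

Taken in the gas phase, the reaction energy is -18.5 kcal/mol in the 3-(trifluoromethyl)phenyl member's case and -16.5 kcal/mol in the 3-methoxyphenyl member's; the difference comes to 2.0 kcal/mol, and the lower value belongs to the 3-(trifluoromethyl)phenyl member.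

The 3-(trifluoromethyl)phenyl member has a reaction energy of -16.4 kcal/mol in a conductor-like polarizable continuum model of acetonitrile, the 3-methoxyphenyl member one of -15.9 kcal/mol: a difference of 0.5 kcal/mol, too close to call.

The difference, the 3-methoxyphenyl member's reaction energy less the 3-(trifluoromethyl)phenyl member's, is itself a reaction energy: that of a formal exchange, the 3-methoxyphenyl member's reaction run forwards and the 3-(trifluoromethyl)phenyl member's run backwards.

From the gas phase to the conductor-like model of acetonitrile, +2.1 kcal/mol is the shift of the 3-(trifluoromethyl)phenyl member's reaction energy and +0.6 kcal/mol that of the 3-methoxyphenyl member's; the difference reads +2.0 kcal/mol in the gas phase and +0.5 kcal/mol in the conductor-like model of acetonitrile and so changes by 1.5 kcal/mol.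

In this class, where 143 pairs of 121 reactions are counted, 0.3 kcal/mol is the median size of a difference's change, 0.4 kcal/mol that of a reaction energy's shift; in eight pairs out of ten the change is 0.6 kcal/mol or less; 64 pairs can be ranked in the gas phase, and in the conductor-like model of acetonitrile the ranking is unchanged in 52, reversed in none and lost, as too close, in 12; that count includes this pair.

If the pair is a new one of this class, carry the difference in the gas phase over unchanged; eight times out of ten the difference in the conductor-like model of acetonitrile lies within 0.6 kcal/mol of that; in 52 of the 64 ranked pairs the lower member stays the same; single reaction energies are shifted more, but less than twice as much: 0.4 kcal/mol against 0.3 kcal/mol in the median; agreement between the two settings is counted; the accuracy of the continuum model is a separate matter.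

The rule, applied to this pair, misses by 1.5 kcal/mol, outside the 0.6 kcal/mol allowed; the 3-(trifluoromethyl)phenyl member lies lower in the gas phase, while in the conductor-like model of acetonitrile no lower member can be named.

How often such an estimate holds was counted on some computed cases of the class; for further cases it may hold less often.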